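`CC(C)[C@@H]1CC[C@@H]2C[C:2](=[O:3])C[C@@H](C)[C@]2(C)C1.[RuH:1]<-1<-2<-3<-4<-56(<-[NH2:6]CC[N]6S(=O)(=O)C)<-[cH]6[c]1([cH]2[c]3(C)[cH]4[c]65C)C`

Next to Ru1 sit the hydride H1 and the amine nitrogen N6, which carries H6, and the partner is a fused-ring ketone with C2 bonded to O3: `CC(C)[C@@H]1CC[C@@H]2C[C:2](=[O:3])C[C@@H](C)[C@]2(C)C1.[RuH:1]<-1<-2<-3<-4<-56(<-[NH2:6]CC[N]6S(=O)(=O)C)<-[cH]6[c]1([cH]2[c]3(C)[cH]4[c]65C)C>>CC(C)[C@@H]1CC[C@@H]2C[C@@H:2]([OH:3])C[C@@H](C)[C@]2(C)C1.[Ru:1]1<-2<-3<-4<-5<-6([NH:6]CC[N]1S(C)(=O)=O)<-[c]1(C)[cH]2[c]3([cH]6[c]5(C)[cH]14)C`. The drawing shows a transfer of two hydrogens, one from ruthenium and one from nitrogen, to a carbonyl group. As the drawing has it, C2-H1 and O3-H6 form while Ru1-H1 and N6-H6 break. The source of the energies and coordinates is OrbMol v2, a neural network potential. The ligands on Ru1 at the start include mesitylene and a mesylated ethylenediamine, and at the start and at the end the two drawn molecules make up one complex.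

The forecaster had the drawing, the kind of step, the method and a note on the starting form, but no number. The forecaster read the start as a neutral, saturated metal hydride with an acidic proton, H6, on N6 right beside it. It reasoned that the sulfonyl group on the other nitrogen pulled charge from the metal, making H6 more acidic and H1 somewhat less hydridic, while the electron-rich arene with its methyl groups offset this and helped Ru1 push H1 outward. It judged C2 only modestly electrophilic in a plain, unconjugated ring ketone, with the fused ring and its axial methyl group hindering one side of the carbonyl, and it therefore expected a moderately late saddle point and a barrier a little above that of an activated ketone. It also expected the starting minimum to hold O3 by a hydrogen bond to H6, which lowered that minimum and added to the barrier measured from it. The forecaster pictured a concerted but uneven motion, with H1 moving to C2 first while H6 stayed mostly on N6 and that proton stabilised the growing negative charge on O3. At the transition state it placed C2-H1 still well stretched and Ru1-H1 only modestly beyond a normal metal hydride bond. For the energy change it reasoned that the new carbon-hydrogen and oxygen-hydrogen bonds, with the amido nitrogen donating into the unsaturated metal and the alcohol held strongly to it by a hydrogen bond, roughly balanced the lost carbonyl double bond and metal hydride, leaving the step slightly uphill.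

On the calculated path, Ru1, H1, C2, O3, H6 and N6 close one ring. At the transition state the hydride lies nearer to carbon than to the metal but still bridges both, and the proton is on the move. At the top C2-H1 measures 1.22 Å, and Ru1-H1 is 1.83 Å at the top. O3-H6 is 1.31 Å at the top, and N6-H6 is 1.19 Å at the top. O3-C2 reads 1.33 Å at the top, and Ru1-N6 is 2.09 Å at the top. The angle Ru1-H1-C2 measures 156° at the top, and the angle N6-H6-O3 measures 167° at the top. No bond lengths are given for the start and the end, as too few were checked. OrbMol v2 imitates ωB97M-V/def2-TZVPD; a small network trained at that level on similar steps corrected the electronic energies. The electronic energies contain no zero-point energy, and a hydrogen moves in this step. Barriers are counted from the starting minimum, in gas-phase electronic energy. The ketone reaches the alcohol over a 17.7 kcal/mol barrier. Only one starting arrangement and conformer of the partners was followed. The second minimum sits 4.2 kcal/mol above the first, and the profile also holds a barrier of 13.5 kcal/mol for the way back. The path runs through to the alcohol, and it is less sure that no ion pair, with the hydride alone moved, lies on the way behind a saddle point of its own.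

On the barrier the forecaster said 11.0 kcal/mol, which is 6.7 kcal/mol too low. The guess of 4.0 kcal/mol for the end minus the start proved 0.2 kcal/mol too low. The guess for C2-H1 in the transition state, 1.55 Å, proved 0.33 Å too long. For Ru1-H1 at the saddle point the forecast stood at 1.74 Å, 0.09 Å too short.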